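What could the forecaster see? It saw the structures, the bonds that change, the level and the medium. What could it not see? It saw no number of the calculation. I take the same seat and begin with the drawing.

`c1c(F)c([c:7]([O-:8])c(F)c1-c1onc(-c2ccc(-c3cscc3)cc2)n1)F.[CH3:2][Br:4]>>c1(-c2ccc(-c3ccsc3)cc2)noc(n1)-c1c([c:7]([O:8][CH3:2])c(c(F)c1)F)F.[Br-:4]`

The drawing shows a halide displacement at carbon by an aryloxide.

I read the left side. The substrate is the aryloxide that carries O8, and O8 sits on the ring carbon C7 with the formal negative charge. Three fluorines stand on that six-membered ring. The same ring bears a five-membered ring with two nitrogens and one oxygen. Beyond it come a benzene ring and a sulfur-bearing five-membered ring. The bromomethane holds C2 and Br4. O8-C2 forms and C2-Br4 breaks. I commit to that reading and turn to the forecaster's reasoning.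

The forecaster pictured a single displacement with O8 attacking C2 opposite Br4. It judged that a methyl carbon should add little resistance. It reasoned that the nucleophile should be the main factor. It argued that the ring fluorines and the five-membered ring would pull charge away from O8. It thought that this charge would have to localize again as the new bond formed. It reasoned that a strongly basic oxygen anion would meet almost no barrier, but this stabilized anion should face a real climb. It expected little driving force since bromide and this phenoxide should both be stable anions. It thought that the attraction between the anion and the bromomethane would add to the climb. The forecaster expected a weak nucleophile and small driving force to give a transition state with both O8-C2 and C2-Br4 clearly stretched.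

Now I open the calculation.

Energies and geometries come from a neural network potential named OrbMol v2.

Energies are gas-phase electronic energy, measured from the partners' complex, where nothing else is named.

How high is the step? It has a 15.6 kcal/mol barrier. The blind guess of 18.0 kcal/mol for the barrier lay 2.4 kcal/mol too high. The barrier comes from a single starting conformer.

Now the bonds. Charges and Wiberg bond orders were computed with GFN2-xTB. I read a bond order of 0.31 for O8-C2 at the saddle and a bond order of 0.59 for C2-Br4. Beside them stands a bond order of 1.36 for O8-C7.

Next I check each side's charge. The substrate has given up charge at the saddle point. The bromomethane has taken up charge at the saddle point.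

Lengths remain, and I take the forming bond now. I note an O8-C2 distance of 1.46 Å at the path's end. Against it stands O8-C2 at 1.99 Å at the saddle point. The forecast of 1.98 Å for O8-C2 ended up 0.01 Å too short.

One bond is left, the breaking one. I note C2-Br4 of length 1.96 Å at the path's reactant end. Against it stands C2-Br4 at 2.41 Å at the saddle point. The guess of 2.38 Å for C2-Br4 came out 0.03 Å too short. The potential was fitted to ωB97M-V with def2-TZVPD.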